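How high is the barrier of this step, and how long are the changing bonds at its transition state?

The forecaster could see the structures and the bonds that change, but it could see no number from the calculation. Here is the step as drawn: `n1c(cc(N(c2c3c(ccc2)cccn3)[C:4]([O:3][C:8]([CH3:6])(C)C)=[O:9])n2c1ncn2)C>>n1c(C)cc(n2c1ncn2)N(c1cccc2c1nccc2)[C:4]([OH:9])=[O:3].[C:8](C)(C)=[CH2:6]`

In kind, the step is a loss of isobutene from a tert-butyl carbamate.

In the reactant, C4 carries the double-bonded O9 and the single-bonded O3, and O3 joins C4 to the tertiary carbon C8. C6 is one of the three methyl carbons on C8, and H6 is one of the hydrogens on C6. In the products, O9 holds the former H6, C4 is double-bonded to O3, and C8 is double-bonded to C6 in isobutene. So O9-H6 forms, while O3-C8 and C6-H6 break. C4-O9 falls to a single bond, C4-O3 becomes a double bond, and C8-C6 rises to a double bond.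

The forecaster reasoned that the tertiary centre C8 could carry positive charge. It pictured a tight ion pair at the transition state, with a cation-like tert-butyl fragment on a carbamate anion. The forecaster expected O3-C8 to be very long there. The forecaster thought C6-H6 would become acidic only once that charge had built up. It expected H6 to be about shared between C6 and O9. The forecaster argued that in the gas phase nothing would stabilise the charge separation. The forecaster thought the electron-poor aryl groups on nitrogen would make the carbamate anion a better leaving group. It expected that effect to outweigh a slightly less basic O9 and to pull the barrier down.

How high is the step, then?

OrbMol v2 (a neural network potential) yielded both geometries and energies. The potential was built to copy ωB97M-V with def2-TZVPD. The electronic energies were corrected by a small network taught on similar steps at the potential's target DFT level.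

Energies are gas-phase electronic energy, measured from the path's first minimum.

The reactant faces a barrier that comes to 40.5 kcal/mol. The blind guess of 37.0 kcal/mol for the barrier lay 3.5 kcal/mol too low. The step as a whole comes to a reaction energy of 11.3 kcal/mol, between the minima at either end, the products staying together as one complex. One initial conformer lies behind the barrier.

Now turn to the saddle point itself. O9-H6, the bond that forms, shows an O9-H6 separation of 1.43 Å at the transition state, against O9-H6 measuring 0.98 Å at the path's product end. Bond orders are Wiberg values, taken from GFN2-xTB. Around C4 stand a bond order of 1.39 for C4-O9 at the saddle and a bond order of 1.47 for C4-O3. The alkene side has a bond order of 1.36 for C8-C6. The hydrogen's new partner has a bond order of 0.26 for O9-H6. The two bonds that break carry a bond order of 0.17 for O3-C8 and a bond order of 0.56 for C6-H6.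

Their lengths come next. The carbon-oxygen bond shows O3-C8 measuring 1.47 Å at the reactant end of the path and O3-C8 measuring 2.23 Å at the saddle point. The guess of 2.40 Å for O3-C8 proved 0.17 Å too long. The remaining bond shows C6-H6 measuring 1.09 Å at the start of the path and C6-H6 measuring 1.24 Å at the transition state. The forecast of 1.28 Å for C6-H6 turned out 0.04 Å too long. By both bond order and length, H6 stays more with C6 at the saddle, less evenly shared than the forecaster expected. Zero-point energy is missing from the electronic energies, while a hydrogen moves in this step.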